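`C=C[C:5]#[N+:6][O-:3].C1CC[C:9](=[S:4])CC1`

Looking at the reacting atoms as drawn, a vinyl group sits on C5 and a cyclohexane ring holds C9 in `C=C[C:5]#[N+:6][O-:3].C1CC[C:9](=[S:4])CC1>>C=C[C:5]1=[N:6][O:3][C:9]2(CCCCC2)[S:4]1`. The step drawn here, read from left to right, is a 1,3-dipolar cycloaddition of a nitrile oxide to a thiocarbonyl group. The left side has two molecules. The first is `C=C[C:5]#[N+:6][O-:3]`, whose reacting chain runs C5, N6, O3, with a formal plus charge on N6, a formal minus charge on O3, and C5-N6 drawn as a triple bond. The second is `[S:4]=[C:9]1CCCCC1`, in which sulfur S4 is joined by a double bond to the ring carbon C9, and C9 carries no hydrogen. The right side has one molecule, `C=C[C:5]1=[N:6][O:3][C:9]2(CCCCC2)[S:4]1`. Two bonds are new there: C5-S4, between the nitrile carbon and sulfur, and O3-C9, between oxygen and the thiocarbonyl carbon. No drawn connection between two atoms is gone. S4-C9 drops to a single bond, and C5-N6 is drawn as a double bond on the right. N6 and O3 carry no formal charge on that side. The new bonds close a five-membered ring of C5, N6, O3, C9 and S4, and C9 is a spiro carbon shared by this ring and the cyclohexane ring. C9 bears both O3 and S4, while C5 bears S4 and N6 alongside the vinyl group. The class is one in which two molecules become one; the two reaction energies told here are taken between the separate, relaxed molecules of the two sides, as the product side's energy less the reactant side's; geometries, harmonic frequencies and energies are all computed at B3LYP-D3(BJ)/def2-SVP in the gas phase. This step has an electronic reaction energy of -42.7 kcal/mol; with zero-point energy it stands at -39.8 kcal/mol: a correction of +2.9 kcal/mol. Every vibration keeps some energy even at absolute zero, its zero-point energy; two molecules end as one, so free motion has turned into further vibrations, and the product side holds more zero-point energy. Taking every class together, over 22,029 computed steps in which two molecules become one, none larger than 28 non-hydrogen atoms, the median of the corrections is +4.5 kcal/mol and four in five fall between +3.4 kcal/mol and +5.6 kcal/mol; without a class to go by, the estimate is the electronic reaction energy plus 4.5 kcal/mol, give or take 1.1 kcal/mol. That margin comes from the classes counted, most of them cycloadditions, and holds less often outside them. Set apart as this class, 71 counted steps show a median correction of +3.1 kcal/mol, with +2.5 kcal/mol to +4.1 kcal/mol for four in five; the step told here stands inside that range. On a further step of the class the estimate of the reaction energy with zero-point energy is its electronic reaction energy plus 3.1 kcal/mol, give or take 1.0 kcal/mol, that range's farthest reach from its median; neither margin says how accurate a reaction energy is at this level: each measures the spread of the correction. On this step the coarser rule gives -38.2 kcal/mol against -39.8 kcal/mol computed: 1.6 kcal/mol apart, outside the coarser rule's margin of 1.1 kcal/mol. Worked with the class's median, -42.7 kcal/mol plus 3.1 kcal/mol comes to -39.6 kcal/mol, 0.2 kcal/mol from the computed -39.8 kcal/mol, inside the class's margin of 1.0 kcal/mol; the nearer estimate is the class's.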